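Start with the drawing, `C=[CH:1]/[N:9]=[C:8](/N)[OH:7]`, and look at what sits around the reacting atoms. C1 is a vinylic carbon: on one side it carries a terminal methylene group by a double bond, on the other it is bonded to N9, and it bears H1. N9 is doubly bonded to C8. C8 carries an amino group and the hydroxyl oxygen O7, and O7 bears H7. The two hydrogens therefore stand at the two ends of the chain that runs from C1 through N9 and C8 to O7.

What has to happen? The products are `C=[C:1]=[N:9][C:8](N)=[O:7]` and `[H][H]`. C1-H1 breaks, O7-H7 breaks, and H7-H1 forms. In the drawing C1-N9 rises to a double bond, C8-N9 drops to a single bond, and C8-O7 rises to a double bond. At the transition state the reacting atoms form a ring of six atoms: the four chain atoms and the two hydrogens.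

What would you say from the structures alone? A forecaster who saw only these tried it. The forecaster reasoned that the two hydrogens differ, the one on oxygen being protic and the one on carbon having to leave with its bonding pair. It therefore expected O7-H7 to loosen first and C1-H1 to give way only afterwards. The forecaster pictured all of this as one continuous process over a single saddle, so the path should run in one stage. The forecaster argued that giving up two strong bonds to hydrogen would cost much energy, and it expected help from the amino group and the terminal alkene that would fall short of this cost. On the same reasoning it expected a very high barrier and a transition state lying toward the product side.

Now walk the path with me. Two conventions come ahead of the numbers. For the energies, the level is B3LYP-D3(BJ)/def2-SVP in the gas phase and the energies are given in electronic energy, unless something else is named; a barrier is counted from the minimum at the reactant end of the path. For the bonds, by bond order is meant the Wiberg bond order in the IAO basis.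

Where do the two hydrogens stand at the reactant end of the stretch? Keep your eye on the gap between H7 and H1 and on the two bonds that tie them to the chain: 2% into the stretch of the path in which the bonds change, the electronic energy at B3LYP-D3(BJ)/def2-SVP in the gas phase stands at 12.0 kcal/mol above the minimum at the reactant end of the path; H7-H1 is 1.43 Å long (bond order 0.05), C1-H1 is 1.15 Å long (0.86), O7-H7 is 0.99 Å long (0.78).

Next you want the top. How high is it? The path's own summit corresponds to a barrier in electronic energy above the minimum at the reactant end of the path at B3LYP-D3(BJ)/def2-SVP in the gas phase that comes to 48.3 kcal/mol. A single-point energy on the same geometries yields a barrier in electronic energy above the minimum at the reactant end of the path at ωB97M-V/def2-TZVP//B3LYP-D3(BJ)/def2-SVP in the gas phase that comes to 54.7 kcal/mol. On the height, then: the blind forecast of 68.0 kcal/mol for the barrier in electronic energy above the minimum at the reactant end of the path at B3LYP-D3(BJ)/def2-SVP in the gas phase came out 19.7 kcal/mol too high.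

Where along the stretch does that summit lie? In the calculation, the transition state comes at 50% of the stretch of the path in which the bonds change. The blind forecast that the transition state would be late holds: judged by how far the bond changes have come, the transition state is late.

Which of the two bonds to hydrogen gives way ahead of the other? Look at each in turn: C1-H1 reaches half of its change at 33% of the stretch of the path in which the bonds change, and O7-H7 reaches half of its change at 34% of that stretch. As to their sequence, the blind forecast that O7-H7 would change before C1-H1 along the path does not hold: along the path C1-H1 and O7-H7 change together.

Now go past the summit and look again at the same three distances, with the dihydrogen pair and the chain in view: 78% into the stretch of the path in which the bonds change, the electronic energy at B3LYP-D3(BJ)/def2-SVP in the gas phase stands at 42.9 kcal/mol above the minimum at the reactant end of the path; H7-H1 is 0.77 Å long (bond order 0.85), C1-H1 is 1.97 Å long (0.07), O7-H7 is 1.75 Å long (0.09).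

One question is left: does the path show one stage or several? Regarding its shape, the blind forecast that the path would run in one stage holds: along the path the bonds change in one stage.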